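`[Rh+2:1]<-1<-2<-3<-4(<-[n:3]5c(-c6cccnc6)c[nH]c(=O)c5-c5[cH:4]c(c(OC)c(OC)c5)OC)(<-[c-]5([c]1(C)[c]2([c]4([c]35C)C)C)C)[O:6]C(C(C)(C)C)=[O:5]`

The organic partner is an aryl pyrazinone, a six-membered ring with two nitrogens and a carbonyl, and it sits on rhodium through its ring nitrogen N3. Here is the step: `[Rh+2:1]<-1<-2<-3<-4(<-[n:3]5c(-c6cccnc6)c[nH]c(=O)c5-c5[cH:4]c(c(OC)c(OC)c5)OC)(<-[c-]5([c]1(C)[c]2([c]4([c]35C)C)C)C)[O:6]C(C(C)(C)C)=[O:5]>>[Rh+2:1]<-1<-2<-3<-4<-5(<-[O:6]=C([OH:5])C(C)(C)C)([c:4]6c(c(OC)c(cc6-c6c(=O)[nH]cc([n:3]56)-c5cccnc5)OC)OC)<-[c]5(C)[c]4(C)[c]1([c]2([c-]35C)C)C`.

The step is a carbon-hydrogen cleavage at rhodium in which a bound carboxylate takes the hydrogen. At the start Rh1 holds pentamethylcyclopentadienyl and pivalate. A neural network potential named OrbMol v2 supplied both energies and geometries. On the drawing pivalate reaches the metal through O6 alone, and the carbons beside N3 carry a pyridine ring and a trimethoxyphenyl ring. C4 belongs to the trimethoxyphenyl ring and carries H4, with a methoxy group on the next carbon along. At the start C4 is within reach of Rh1, a contact that is not drawn. By the drawing, Rh1-C4 and H4-O5 form, and C4-H4 breaks. The new bond to C4 completes a five-membered ring of Rh1, N3, two further carbons and C4. The complex carries one positive charge in all, and the counterion was left out. The barrier is counted from the form with a free carboxylate arm, not from the chelate.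

The forecaster had the kind of step, the drawing and a short note on the start, with no number, and judged the start well advanced along the path, with only O5 left to swing toward H4. No cost for opening a chelating carboxylate or bringing the arene in entered the barrier, the forecaster reasoned, as those jobs were already done. It saw an electrophilic cationic rhodium, tempered by the electron-rich ring on the metal, an aryl ring enriched by its methoxy groups, and pivalate as a fairly strong internal base. Against that it set the strain from the methoxy group beside C4 and the bulky ring on the metal, plus the cost of twisting the aryl ring toward the plane of the metallacycle, and settled on a modest barrier. For the energy of the step it weighed the new metal-aryl and oxygen-hydrogen bonds against the weakened carboxylate-to-metal attraction, which offset much of the gain in the cation, and called the step slightly downhill. At the transition state it pictured Rh1-C4 almost at its final length and C4-H4 clearly broken, the proton roughly midway to O5.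

OrbMol v2 imitates ωB97M-V/def2-TZVPD, and a small network trained at that level on like steps corrected its electronic energies. Zero-point energy is not part of the electronic energies, and a hydrogen moves in this step. Values are gas-phase electronic energy, counted from the starting form. The path opens with a climb of 6.6 kcal/mol to the saddle point. A single starting conformer lies behind the barrier. For the barrier the guess stood at 10.0 kcal/mol, 3.4 kcal/mol too high. The step ends 8.7 kcal/mol below its start. From the product side the path presents a return barrier of 15.3 kcal/mol. For the end minus the start the guess came to -3.0 kcal/mol, 5.7 kcal/mol too high.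

Now the geometry, starting with the forming metal-carbon bond. Rh1-C4 is 2.40 Å in the first minimum, 2.14 Å at the saddle and 2.03 Å in the second minimum. The guess for Rh1-C4 in the transition structure, 2.18 Å, was 0.04 Å too long. Then the hydrogen leaving its carbon. In the first minimum C4-H4 is 1.08 Å, at the transition state 1.32 Å. The guess for C4-H4 in the transition state, 1.36 Å, came out 0.04 Å too long. Next comes its arrival on the oxygen. At the transition state H4-O5 is 1.29 Å, in the second minimum 0.99 Å. At the saddle point the angle C4-H4-O5 comes to 173°. At the transition state the angle N3-Rh1-C4 is 76°, in the second minimum 77°. Last, the two ligand atoms that stay on the metal throughout. Rh1-N3 is 2.20 Å at the saddle point, against 2.22 Å in the first minimum and 2.16 Å in the second minimum. In the first minimum Rh1-O6 is 2.07 Å, at the saddle point 2.12 Å, in the second minimum 2.17 Å.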